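Study notes, azide plus alkyne, kept for my own later use. Reactant end of the path, with every drawn bond still in place: on one side `C[N:1]=[N+:7]=[N-:8]`, on the other `C[C:4]#[C:6]c1ccco1`. Drawn in full, the step is `C[N:1]=[N+:7]=[N-:8].C[C:4]#[C:6]c1ccco1>>C[n:1]1[n:7][n:8][c:6](-c2ccco2)[c:4]1C`. The step drawn here, read from left to right, is a 1,3-dipolar cycloaddition of an azide to an alkyne.

Reading the azide off the drawing: three nitrogens in a chain, N1 carrying a methyl group, N7 in the middle with the formal plus charge, N8 at the other end with the formal minus charge. Reading the alkyne: C4 and C6 joined by a triple bond, a methyl group on C4, a furan ring on C6. The furan ring is drawn the same on both sides, so nothing needs watching there. In the product, N1 is bonded to C4 and N8 to C6, and the chain plus the two alkyne carbons make a ring of five atoms: N1, N7, N8, C6, C4. So two new bonds have to form, N1-C4 and N8-C6. The methyl group stays on N1, the other methyl on C4, the furan ring on C6. N1-N7, N7-N8 and C4-C6 all survive as ring bonds. What stays open is the course of the two new bonds and the height of the way there.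

Unless the sentence names something else, read every energy as electronic energy at B3LYP-D3(BJ)/def2-SVP in the gas phase and every barrier as measured from the complex of the two partners. By bond order is meant the Wiberg bond order in the IAO basis.

The atoms to watch are the pairs N1 and C4, N8 and C6. 1% of the way along the stretch of the path in which the bonds change, the electronic energy at B3LYP-D3(BJ)/def2-SVP in the gas phase lies 16.6 kcal/mol above the complex of the two partners; N1-C4 measures 2.47 Å (bond order 0.07), N8-C6 measures 2.58 Å (0.06).

Where does the transition state lie? The transition state lies at 30% of the stretch of the path in which the bonds change.

How high is the climb? The calculation gives a barrier of 23.0 kcal/mol at B3LYP-D3(BJ)/def2-SVP in the gas phase, in electronic energy, above the complex of the two partners. Alongside it stands a barrier of 26.1 kcal/mol at ωB97M-V/def2-TZVP//B3LYP-D3(BJ)/def2-SVP in the gas phase, in electronic energy, above the complex of the two partners.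

How far have the two forming bonds got at that point? At the transition state the two forming bonds stand, on average, at 21% of their change in bond order; under 40% counts as early and over 60% as late, so it is early; the per cent of the stretch measures something else, the place on the way.

Do N1-C4 and N8-C6 change together or one after the other? Along the path N1-C4 and N8-C6 change together. Along the path the bonds change in one stage.

Then the same two bonds again, N1-C4 and N8-C6, on the descent. 77% of the way along the stretch of the path in which the bonds change, the electronic energy at B3LYP-D3(BJ)/def2-SVP in the gas phase lies 16.1 kcal/mol below the complex of the two partners; N1-C4 measures 1.65 Å (bond order 0.93), N8-C6 measures 1.68 Å (0.95).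

From the point at 77% of that stretch the energy has 49.2 kcal/mol yet to fall to the minimum at the product end of the path. The calculation puts the step at a reaction energy of -65.3 kcal/mol at B3LYP-D3(BJ)/def2-SVP in the gas phase, in electronic energy, between the minima at the two ends of the path.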